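How much does the barrier of this step depend on the calculation behind it, and what do I allow for on a next step of its kind: `[H]/N=[C:2](/N/[CH:5]=[C:4](\C)N)[NH2:9]>>[H]/N=[C:2]1/N[C@H:5]1[C:4](C)(N)[NH2:9]`?

Two bonds have to be made, C2-C5 and C4-N9, and one has to be broken, C2-N9. A carbon-carbon bond forms, a carbon-nitrogen bond forms, a carbon-nitrogen bond breaks and a carbon-carbon double bond becomes a single bond: this pattern the step shares with the other members of its class, steps that start from one molecule, all from two public data sets, all recomputed alike. In the steps of one class the same bonds change and the same ones share an atom; the members have at most 10 non-hydrogen atoms.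

The reactant is one open chain. C2 is a carbon with three nitrogens on it: an imino group, the amino nitrogen N9, and a nitrogen that bears a hydrogen and links C2 to C5. C5 carries one hydrogen and is joined by a double bond to C4, and C4 holds a methyl group and an amino group of its own. In the step, N9 moves from C2 to C4, and C5 takes its place on C2. C4-C5 drops to a single bond. At the saddle point C2, C5, C4 and N9 form a ring of four atoms. The new ring in the product has three atoms: C2, C5 and the linking nitrogen. C2 now bears two nitrogens and C5, and C4 now bears two amino groups beside its methyl group. C5 is drawn as a stereocentre.

On geometries from B3LYP-D3(BJ)/def2-SVP throughout: electronic energies in the gas phase, with barriers from the minimum at the reactant end of the path. From M06-2X/def2-TZVP to ωB97M-V/def2-TZVP this step's barrier goes from 85.7 kcal/mol to 84.2 kcal/mol: by -1.5 kcal/mol. Among the 182 steps of its class computed alike the median move is -1.1 kcal/mol; between -2.2 kcal/mol and -0.2 kcal/mol lie eight of ten: this step lies inside that span. The barrier at ωB97M-V/def2-TZVP of a next step computed alike is estimated by its barrier at M06-2X/def2-TZVP with the class's median added, give or take 1.1 kcal/mol: the sum lay that near in eight of ten or more of the steps counted. Taken as it is, this step's barrier at M06-2X/def2-TZVP misses the one at ωB97M-V/def2-TZVP by 1.5 kcal/mol; the sum with the median, 84.6 kcal/mol, is 0.4 kcal/mol off, within the allowance. The 182 steps counted include this step.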